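What barrier and what transition state belong to the step `C[CH:3](C)[C:8](=O)[C@H:6](C)[CH:1]=O>>C[CH:6]=[C:8]=O.C[CH:3](C)[CH:1]=O`?

The forecaster pictured a concerted fragmentation on seeing these structures: the isopropyl carbon C3 would pass from the ketone carbon C8 to the aldehyde carbon C1, and the remainder would unfold into a ketene. It reasoned that the four reacting atoms would trace a cyclic transition state. It argued that alkyl groups would be poor migrators in such an arrangement. The forecaster reasoned that a saturated carbon could not hold partial bonds to C8 and C1 at once without poor orbital overlap. The forecaster judged that the isopropyl carbon and the methyl on C6 would trim the barrier and do no more. It reasoned that the step would be endothermic because a stable dicarbonyl compound would give way to a cumulated ketene and an aldehyde. It inferred that the transition state should then lie late, with C6-C1 nearly severed and C3-C1 already advanced. The forecaster guessed a figure for the barrier and one distance each for C3-C1 and C6-C1 from these arguments.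

The drawn structures settle the connectivity. In the reactant C8 is the ketone carbon. It is bonded to C3, the central carbon of the isopropyl group, and to C6. C6 carries a methyl group and is bonded to C1, the aldehyde carbon. On the way to the products C3-C1 forms, C3-C8 and C6-C1 break, and C6-C8 rises to a double bond. One fragment is the ketene `C[CH:6]=[C:8]=O`, and the other is the aldehyde `C[CH:3](C)[CH:1]=O`, in which C1 bears the isopropyl group. The reacting atoms C1, C3, C8 and C6 form a ring of four atoms at the transition state.

Take the forming bond. The optimised structures give a C3-C1 distance of 1.51 Å at the product end of the path and a C3-C1 distance of 1.96 Å at the transition state. The forecast of 2.15 Å for C3-C1 was 0.19 Å too long.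

Now the bond to the aldehyde carbon on the other side. The calculation has a C6-C1 distance of 1.52 Å at the reactant end of the path and a C6-C1 distance of 1.66 Å at the transition state. The forecast of 2.00 Å for C6-C1 was 0.34 Å too long.

The remaining bond that breaks is C3-C8. Here the optimised structures give a C3-C8 distance of 1.53 Å at the reactant end of the path and a C3-C8 distance of 2.40 Å at the transition state.

How far has each bond come? By bond order is meant the Wiberg bond order in the IAO basis, by charge the IAO charge, at B3LYP-D3(BJ)/def2-SVP. The transition state has C3-C1 with a bond order of 0.53 at the transition state, C6-C1 with a bond order of 0.71 and C3-C8 with a bond order of 0.20. Beside them stands C6-C8 with a bond order of 1.16. C3-C1 stands at 54% of its change in bond order, and C6-C1 stands at 27% of its change in bond order. C3-C8 stands at 79% of its change in bond order. The three forming and breaking bonds have made 53% of their change in bond order on average. The blind forecast that the transition state would be late does not hold: the transition state is central.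

Bond by bond, at the transition state, C3-C1 is further along than C6-C1, and at the transition state, C3-C8 is further along than C6-C1. The step as a whole has a synchronicity of 0.75 at the transition state.

What motion crosses the saddle? The optimised transition state carries a single imaginary frequency of 620i cm-1. The stretching in that mode divides among the bonds. Of the stretching of the three forming and breaking bonds in the imaginary mode, C3-C1 makes up 51%. Of the stretching of the three forming and breaking bonds in the imaginary mode, C6-C1 makes up 16%.

Next come the charges on the two carbons joined in the reactant by C3-C8. The calculation assigns C8 with a charge of 0.39 e at the reactant end of the path and C8 with a charge of 0.51 e at the transition state. The same two points give C3 with a charge of -0.12 e at the reactant end of the path and C3 with a charge of -0.20 e at the transition state.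

Energy is the remaining question. Unless something else is named, an energy here is an electronic energy at ωB97M-V/def2-TZVP on geometries from B3LYP-D3(BJ)/def2-SVP in the gas phase, and a barrier is counted from the minimum at the reactant end of the path. Across the whole step the balance is a reaction energy of 23.4 kcal/mol in electronic energy between the minima at the two ends of the path at ωB97M-V/def2-TZVP//B3LYP-D3(BJ)/def2-SVP in the gas phase. The climb to the transition state answers the opening question. On the geometries optimised at B3LYP-D3(BJ)/def2-SVP, the saddle point's and those of the minima on both sides, the barrier in electronic energy above the minimum at the reactant end of the path in the gas phase comes to 84.6 kcal/mol at B3LYP-D3(BJ)/def2-SVP, 85.9 kcal/mol at M06-2X/def2-TZVP and 86.9 kcal/mol at ωB97M-V/def2-TZVP. The blind forecast of 68.0 kcal/mol for the barrier in electronic energy above the minimum at the reactant end of the path at ωB97M-V/def2-TZVP//B3LYP-D3(BJ)/def2-SVP in the gas phase was 18.9 kcal/mol too low.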